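Start with the groups that sit on and next to the reacting atoms in this reaction as drawn: `CC(=O)OC[C:5](=[C:10]=[O:1])[C:6](C)=[O:2].C[CH:7]=[O:4]>>CC(=O)OC[C:5]1=[C:6](C)[O:2][C@@H:7](C)[O:4][C:10]1=[O:1]`. As drawn, from left to right, this step is a [4+2] cycloaddition of an alpha-oxoketene with a carbonyl compound to a 1,3-dioxin-4-one.

What do you have in the first molecule, `CC(=O)OC[C:5](=[C:10]=[O:1])[C:6](C)=[O:2]`? Look at C5, a carbon with three neighbours: the ketene carbon C10, joined to it by a double bond; the ketone carbon C6; and the methylene carbon of the acetoxymethyl group. C10 bears O1 and has no other neighbour beside C5. C6 bears a methyl group and its carbonyl oxygen O2. You can read O2 and C10 as the two ends of the chain O2, C6, C5, C10.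

And the second molecule, `C[CH:7]=[O:4]`? That is acetaldehyde. Its carbonyl carbon C7 bears one hydrogen and one methyl group, and its carbonyl oxygen is O4.

Which bonds change? Two bonds form: O2-C7 joins the ketone oxygen to the aldehyde carbon, and C10-O4 joins the ketene carbon to the aldehyde oxygen. C7-O4 drops to a single bond, O2-C6 drops to a single bond, and C5-C10 drops to a single bond. C6-C5 rises to a double bond. C10-O1 is drawn double on both sides of the arrow. The ester group in the side chain keeps all its bonds as drawn.

What is new in the product, `CC(=O)OC[C:5]1=[C:6](C)[O:2][C@@H:7](C)[O:4][C:10]1=[O:1]`? It holds a six-membered ring with two oxygens in it. C7 now bears O2, O4, its hydrogen and its methyl group, and it is drawn as a stereocentre. C10 now bears O1 and O4.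

Electronic energies in the gas phase, barriers from the separated molecules; both levels on geometries from B3LYP-D3(BJ)/def2-SVP. This step's barrier is 9.2 kcal/mol at B3LYP/def2-SVP and 2.6 kcal/mol at B3LYP-D3(BJ)/def2-SVP: it moves by -6.6 kcal/mol. For that change the class's median is -5.9 kcal/mol over 70 steps computed alike; eight of ten lie between -7.6 kcal/mol and -4.7 kcal/mol; this step lies inside that span. The barrier at B3LYP/def2-SVP with the class's median added came within 1.7 kcal/mol of the barrier at B3LYP-D3(BJ)/def2-SVP in eight of ten or more of these steps: allow for as much on a next step of the class. This step's own sum, 3.3 kcal/mol, misses its barrier at B3LYP-D3(BJ)/def2-SVP by 0.7 kcal/mol: within the allowance; with nothing added the two barriers lie 6.6 kcal/mol apart; this step is itself among the 70 steps counted.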